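`[Cl:9][C:6][Cl:8].Fc1cccc([C:5]#[C:2]c2ccccc2)c1`

Note to self on what sits where. C6 carries two chlorines, Cl8 and Cl9, and nothing else: no hydrogen, no carbon, just two bonds to halogen on a neutral carbon. The alkyne carbons C5 and C2 are each capped by an aryl ring, with no hydrogen on either end. C5 holds a fluorophenyl ring, the fluorine meta to the point of attachment; C2 holds a plain phenyl ring with no substituent. The rings at the two ends differ, so C5 and C2 are not equivalent. Neither partner carries a formal charge.

The reaction as drawn is `[Cl:9][C:6][Cl:8].Fc1cccc([C:5]#[C:2]c2ccccc2)c1>>Fc1cccc([C:5]2=[C:2](c3ccccc3)[C@:6]2([Cl:9])[Cl:8])c1`. The step drawn here, read from left to right, is an addition of a singlet carbene to an alkyne (a cyclopropene forms).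

One molecule of each partner goes in, one molecule comes out, and no atom leaves. Two bonds form, C6-C5 and C6-C2, and both end on the same carbon, C6. No bond breaks as drawn. C5-C2, a triple bond in the alkyne, stands as a double bond in the product. Cl8 and Cl9 are still attached to C6, by single bonds on both sides of the arrow. The product holds a three-membered ring, and it carries no formal charge. The members of that ring are C5, C2 and C6. C6 now has four bonds, two to ring carbons and two to chlorine, while C5 bears the fluorophenyl ring and C2 the phenyl ring.

Geometries from B3LYP-D3(BJ)/def2-SVP; on them electronic energies in the gas phase, barriers from the complex of the two partners. The barriers here count from the complex to which the two molecules first bind: at B3LYP-D3(BJ)/def2-SVP it lies 7.6 kcal/mol below them, and from them the barrier would read -6.4 kcal/mol, a negative number. Keep basis-set superposition in mind: with a double-zeta basis, partners that sit close use each other's basis functions, so the complex and the saddle point both come out a few kcal/mol too low relative to the separated molecules. This step's barrier is 1.2 kcal/mol at B3LYP-D3(BJ)/def2-SVP and 2.4 kcal/mol at ωB97M-V/def2-TZVP: it moves by +1.2 kcal/mol. Eight of ten of the 111 steps of its class computed alike show a move between +2.4 kcal/mol and +5.5 kcal/mol, with a median of +3.5 kcal/mol: this step lies under the lower end of that span. For a next step of this class computed alike: add the class's median to the barrier at B3LYP-D3(BJ)/def2-SVP and allow for 2.0 kcal/mol: in eight of ten or more of these steps the sum lay that near the barrier at ωB97M-V/def2-TZVP. This step's own sum, 4.7 kcal/mol, misses its barrier at ωB97M-V/def2-TZVP by 2.3 kcal/mol: more than the allowance; with nothing added the two barriers lie 1.2 kcal/mol apart; this step is one of the 111 steps counted.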